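In the step `CC(=O)c1ccc(/[N:2]=[CH:5]/[CH:6]=[N+:4]=[N-:9])cc1>>CC(=O)c1ccc(-[n:2]2[cH:5][cH:6][n:4][n:9]2)cc1`, which bonds have to be made and broken, and how high is its barrier?

As drawn, from left to right, this step is a ring closure of an alpha-diazoimine to a 1,2,3-triazole.

One bond has to be made, N2-N9, and none has to be broken. Start with the molecule on the left, an open chain of five labelled atoms running N2, C5, C6, N4, N9. N2 carries a phenyl ring, and that ring bears an acetyl group para to N2. N2 is double-bonded to C5. C5 and C6 each carry one hydrogen and are joined by a single bond. C6 is double-bonded to N4, and N4 to N9: this is the diazo group, with a formal positive charge on N4 and a formal negative charge on N9. The two ends of the chain, N2 and N9, are the atoms that meet. The molecule on the right has a five-membered ring of these same atoms, closed by the new bond N2-N9. N2 now bears the phenyl ring and two ring bonds. N2-C5 and C6-N4 drop to single bonds, C5-C6 rises to a double bond, and neither N4 nor N9 carries a formal charge.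

In this class one molecule passes through the saddle point; its barriers here are measured from the minimum at the reactant end of the path, at B3LYP-D3(BJ)/def2-SVP, gas phase, on that level's own geometries and harmonic frequencies. The zero-point energy is the vibrational energy left at absolute zero; the saddle point's share less the starting point's is added to the electronic barrier. With zero-point energy the barrier of this step reads 7.4 kcal/mol, in electronic energy 7.5 kcal/mol: they differ by the correction, -0.1 kcal/mol. Among 38 steps of this class the correction runs from -0.3 kcal/mol to -0.1 kcal/mol in four cases of five, with -0.2 kcal/mol as its median; the step told here lies at the upper end of that range. For a further step of the class: its electronic barrier less 0.2 kcal/mol, margin 0.1 kcal/mol: enough in at least four of five counted steps. Here: 7.5 kcal/mol less 0.2 kcal/mol leaves 7.3 kcal/mol, against 7.4 kcal/mol computed: 0.1 kcal/mol apart, inside the margin.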